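What can the drawing alone tell me about this ylide and this alkyne, how high is the barrier between them, and how far does that figure shift with the surroundings?

Start with the drawing: `C/[N+:4]([CH2-:6])=[CH:3]/C#N.C1CC1[C:5]#[CH:7]>>C[N:4]1[CH2:6][C:5](C2CC2)=[CH:7][C@@H:3]1C#N`. On the left stands a chain of three atoms, C6, N4 and C3, which makes an azomethine ylide. N4 sits in the middle, bears the formal positive charge and carries a methyl group. C6 is a methylene end and bears the formal negative charge. C3, the other end, is joined to N4 by a double bond, holds one hydrogen and carries the cyano group. The partner is a terminal alkyne: C5 carries a cyclopropyl ring of three carbons, and C7 carries a hydrogen.

Now read the right-hand side. The product holds a new ring of five atoms, and going around it you meet N4, C6, C5, C7 and C3 in that order. Every atom of both partners is in the product, and nothing leaves. C3-C7 forms, which joins the cyano-bearing end of the ylide to the hydrogen-bearing carbon of the alkyne. C6-C5 forms, which joins the methylene end to the cyclopropyl-bearing carbon. Both new bonds form in the same step, and that step has one saddle point. C7-C5, a triple bond on the left, is a double bond on the right, and it is the one double bond of the new ring, since C3-N4 drops from a double to a single bond. N4 and C6 carry no formal charge in the product, and N4 still carries its methyl group. C3 still holds the cyano group and its hydrogen, and it is a stereocentre in the product. The cyclopropyl ring stands intact on C5.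

How high is that saddle point?

No structure was relaxed in a solvent: each number there rests on single points at the gas-phase geometries and is set against the gas phase; energies are electronic, at B3LYP-D3(BJ)/def2-SVP, the barrier counted from the complex of the two partners; 0.5 kcal/mol or less counts as about the same. For this step the calculation gives a barrier of 8.1 kcal/mol in the gas phase. The conductor-like model raises the barrier by 1.7 kcal/mol in acetonitrile and raises it by 0.9 kcal/mol in toluene. SMD raises the barrier by 1.7 kcal/mol in acetonitrile and raises it by 0.7 kcal/mol in toluene. Which of the two continuum models is used, the conductor-like one or SMD, moves the barrier by no more than 0.5 kcal/mol for either solvent. Charges are IAO charges. The labelled atoms are C3, N4 and C6 of the ylide and C5 and C7 of the alkyne, and as drawn C3-C7 and C6-C5 form at them while C7-C5 drops from a triple to a double bond and C3-N4 from a double to a single bond. The labelled atoms bear 0.15 e less charge, whatever its sign, at the transition state than at the reactant end of the path. In every 100 steps computed alike whose labelled atoms bear over 0.10 e less charge, signs aside, at the transition state, acetonitrile in the conductor-like model lowers the barrier in 31, raises it in 33 and leaves it about the same in 36: this step belongs to the 33 with the higher barrier; in SMD acetonitrile raises this step's barrier.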